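`COc1c(c(cc(c1)N1C(=O)C[C@H]1c1c([c:5]c(O)c(c1)CC)OC[CH:4]=[CH2:2])OC)OC`

C4-C5 has to form and C2-C4 has to drop to a single bond in `COc1c(c(cc(c1)N1C(=O)C[C@H]1c1c([c:5]c(O)c(c1)CC)OC[CH:4]=[CH2:2])OC)OC>>c1([C@H]2N(c3cc(c(c(OC)c3)OC)OC)C(C2)=O)cc(CC)c([c:5]2[C@H:4](COc12)[CH2:2])O`; as drawn, no bond breaks.

In kind, the step is an attack of an aryl radical on an allyl group that closes a five-membered ring.

What sits on the reacting atoms? C5 is the ring carbon with the open valence, flanked by the ring carbon bearing the hydroxyl group and the ring carbon bearing the ether oxygen. C4 is the inner carbon of the allyl group, joined to C2 and to the methylene next to that oxygen. C2 is the terminal methylene, and in the product it is the radical centre, outside the new ring.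

What stands further off? The ring carbon next to the ether carbon carries the four-membered lactam ring, whose nitrogen bears the trimethoxyphenyl group. The ethyl group sits beside the hydroxyl group.

How far apart are C4 and C5 in the transition state? The optimised structures have C4-C5 of length 2.32 Å in the transition state and a C4-C5 distance of 1.51 Å at the product end of the path.

And how does C2-C4 compare across the three structures? The calculation finds C2-C4 measuring 1.32 Å in the path's first minimum, a C2-C4 distance of 1.35 Å at the saddle point and a C2-C4 distance of 1.49 Å at the end of the path.

How large is the barrier, and what is the reaction energy? OrbMol v2 (a neural network potential) produced geometries and energies. For what comes next, the zero is the minimum on the reactant side, with gas-phase electronic energy. The climb is a barrier that comes to 3.2 kcal/mol. Next comes a -35.3 kcal/mol reaction energy between the two end minima. The path started from a single starting conformer. The potential was fitted to ωB97M-V in def2-TZVPD.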